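Notes to self on the ylide plus ynal cycloaddition. On seeing the structures, the forecaster thought of a dipolar cycloaddition that should close a five-membered nitrogen ring. To keep the names straight: partner A is `[CH2-:3]/[N+:1](C)=[CH:8]/C#N`, which bears N1, C3 and C8, and partner B is `C[C:6]#[C:5]C=O`, which bears C5 and C6. As drawn, C3 is the bare methylene end that carries the formal negative charge, C8 is the end that carries the cyano group, C5 is the alkyne carbon bonded to the formyl group, and C6 is the alkyne carbon bonded to the methyl group. The new bonds are C3-C6 and C8-C5. The whole thing reads `C/[N+:1]([CH2-:3])=[CH:8]\C#N.C[C:6]#[C:5]C=O>>C[N:1]1[CH2:3][C:6](C)=[C:5](C=O)[C@@H:8]1C#N`.

The forecaster reasoned that the methylene end would be the nucleophilic terminus of the ylide. It reasoned that the cyano-bearing end would be stabilised and the poorer nucleophile. The forecaster judged the methyl-bearing alkyne carbon to be the electrophilic position of the ynal, so it expected a natural polarity pairing there. On that reasoning the contact to the methylene end should be the tighter one at the saddle point, and the contact at the cyano-bearing end should stay more open.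

For the barrier, the forecaster argued that the ylide would sit high in energy and that the frontier gap should be small, which would keep the climb low. It thought the alkyne should react less readily than an alkene would, and that the cyano group should temper the ylide. The forecaster concluded that these two brakes would leave some barrier to climb. It also expected a strong release of energy, so the saddle point should come early, and both forming bonds should still be long there.

Now the computed side, geometry to start with. The optimised saddle point has a single imaginary frequency of 277i cm-1, and the path runs in one stage. At the methylene end, the structure shows C3-C6 measuring 2.27 Å at the transition state. The forecast of 2.20 Å for C3-C6 was 0.07 Å too short, which counts as a hit. At the cyano-bearing end I find C8-C5 measuring 2.68 Å. For that distance, the forecast of 2.60 Å for C8-C5 was 0.08 Å too short, which counts as a hit. For reference, the ring bonds end up with C3-C6 measuring 1.51 Å at the product end of the path and C8-C5 measuring 1.52 Å.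

Next question: how far along is the bonding? A convention to fix beforehand: by bond order is meant the Wiberg bond order in the IAO basis, by charge the IAO charge, at B3LYP-D3(BJ)/def2-SVP. In those terms C3-C6 stands at 25% of its change in bond order at the transition state, and C8-C5 stands at 12% of its change in bond order. Pooling them, on average the two forming bonds stand at 18% of their change in bond order. The alkyne itself keeps a C5-C6 bond order of 2.48. On the position of the saddle point, the blind forecast that the transition state would be early holds: the saddle point is early.

Where do the electrons go? The orbital energies say that the gap from the HOMO of partner A to the LUMO of partner B at B3LYP-D3(BJ)/def2-SVP, 3.5 eV, is smaller than the gap from the HOMO of partner B to the LUMO of partner A at B3LYP-D3(BJ)/def2-SVP, 5.9 eV. Along with this, partner A has given up 0.17 e of charge at the transition state.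

Finally the energies, and the convention for them: the level is ωB97M-V/def2-TZVP//B3LYP-D3(BJ)/def2-SVP in the gas phase and the energies are given in electronic energy, unless something else is named; a barrier is counted from the separated molecules. The ring closure comes with a reaction energy of -80.8 kcal/mol in electronic energy between the separate, relaxed molecules of the two sides at ωB97M-V/def2-TZVP//B3LYP-D3(BJ)/def2-SVP in the gas phase. Splitting the climb into its parts, the 5.1 kcal/mol of electronic energy to distort partner A, the 6.4 kcal/mol of electronic energy to distort partner B and the electronic interaction energy of -15.0 kcal/mol between them add up to the barrier of -3.5 kcal/mol in electronic energy above the separated molecules at B3LYP-D3(BJ)/def2-SVP in the gas phase. A cross-check with a range-separated functional yields a 0.9 kcal/mol barrier in electronic energy above the separated molecules at ωB97X-D/def2-TZVP//B3LYP-D3(BJ)/def2-SVP in the gas phase. The reference value to remember is a -0.2 kcal/mol barrier in electronic energy above the separated molecules at ωB97M-V/def2-TZVP//B3LYP-D3(BJ)/def2-SVP in the gas phase. The blind forecast of 9.0 kcal/mol for the barrier in electronic energy above the separated molecules at ωB97M-V/def2-TZVP//B3LYP-D3(BJ)/def2-SVP in the gas phase was 9.2 kcal/mol too high.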